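Faced with `c12oc(=O)cc(c2ccc(c1)Oc1c2ccc(cc2n[c:2](c1)[Cl:5])C)C.c1cc[n-:8]n1>>n1[n:8](-[c:2]2cc(c3c(n2)cc(C)cc3)Oc2cc3c(c(cc(=O)o3)C)cc2)ccc1.[Cl-:5]`, the forecaster thought of the ring nitrogen beside C2 as the main activating feature. What happens here is an attack of an anion at a halogen-bearing aromatic carbon. What would that nitrogen do? The forecaster reasoned that it could take up negative charge as the pyrazolide added. And what of the aryloxy group on the same ring? The forecaster judged that it would donate somewhat and withdraw inductively, with a small net effect on the barrier.

What would the attacking partner contribute? The forecaster thought of the pyrazolide as a delocalised, fairly soft and only moderately basic anion. It reasoned that ion-dipole attraction between the partners would be partly given up on reaching the transition state. It also reasoned that a stabilised nucleophile and a ring giving up its aromatic character would keep the barrier from being tiny.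

What should the transition state look like? The forecaster reasoned that chloride would leave readily and that an addition intermediate would gain only modest stabilisation. It concluded that the step should be single and concerted. The forecaster pictured the incoming nitrogen as largely bonded to C2. It expected C2-Cl5 to be stretched beyond its normal length, with substantial but incomplete cleavage. From these thoughts the forecaster guessed a barrier and a length for each changing bond.

Each of these items needs a test, and a test needs a stated basis. The source of both energies and geometries is the neural network potential OrbMol v2. Gas-phase electronic energy is meant, measured from the two partners' complex, if nothing else is said.

How high is the step? The calculation gives a 13.7 kcal/mol barrier. The blind forecast of 15.0 kcal/mol for the barrier turned out 1.3 kcal/mol too high. What energy separates the two sides? The step comes with a reaction energy of -20.0 kcal/mol, from the first minimum to the last, where the products remain together as one complex. The barrier belongs to a single initial conformer.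

Next comes the saddle point itself, and a length alone will not say how much bonding it carries. For how far each bond has changed, charges and Wiberg bond orders come from GFN2-xTB. The computed structure has a C2-N8 bond order of 0.40 in the transition state beside a C2-Cl5 bond order of 0.91. Has charge moved between the partners? The pyrazolide has given up charge at the transition state, and the substrate has taken up charge at the transition state.

What remains to be known is the two distances. The bond that forms is C2-N8. The optimised structures give a C2-N8 distance of 1.41 Å at the path's end, and a C2-N8 distance of 1.95 Å at the saddle. The guess of 1.85 Å for C2-N8 proved 0.10 Å too short. The bond that breaks is C2-Cl5. Here the optimised structures give a C2-Cl5 distance of 1.74 Å at the path's start, and a C2-Cl5 distance of 1.78 Å at the saddle. The guess of 2.10 Å for C2-Cl5 ended up 0.32 Å too long. The potential aims to copy ωB97M-V/def2-TZVPD. To match DFT on steps of this kind, the energy of the saddle point was lowered by three tenths of a kcal/mol.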